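`Clc1ccccc1[C@H:6]([CH:4]=[CH2:8])[O:9][C:1](C(Cl)(Cl)Cl)=[NH:2]`

Which bonds change in this step, between which atoms, and what barrier does it have in two kinds of calculation? A benzene ring with a chlorine and a vinyl group sit on the reacting carbon C6, and a trichloromethyl group sits on the reacting carbon C1, in the step `Clc1ccccc1[C@H:6]([CH:4]=[CH2:8])[O:9][C:1](C(Cl)(Cl)Cl)=[NH:2]>>Clc1ccccc1/[CH:6]=[CH:4]/[CH2:8][NH:2][C:1](C(Cl)(Cl)Cl)=[O:9]`. The step drawn here, read from left to right, is a [3,3]-sigmatropic rearrangement of an allylic imidate to an amide (the Overman type).

In the reactant, C6 is a stereocentre: it carries one hydrogen, the benzene ring, O9 and C4. The chlorine stands on the ring carbon next to the one bonded to C6. C4 carries one hydrogen and a double bond to the terminal methylene carbon C8. O9 links C6 to C1, and C1 carries a double bond to N2, which bears one hydrogen. The chain C8, C4, C6, O9, C1, N2 has a double bond at each of its ends, so C8 and N2 are its two terminal atoms.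

The new bond N2-C8 forms, and O9-C6 breaks. C1-O9 rises to a double bond and N2-C1 drops to a single bond, so C1 now bears a carbonyl oxygen, N2 and the trichloromethyl group, and N2 keeps its hydrogen. C6-C4 rises to a double bond and C4-C8 drops to a single bond, so the alkene now joins C4 and C6, trans as drawn, with the benzene ring on C6, and C8 is a methylene group between C4 and N2. C6 is no longer a stereocentre. At the saddle point the reacting atoms form a ring of six atoms, a chair.

Gas phase, electronic energies, barriers from the reactant at its lowest located minimum; the geometries come from B3LYP-D3(BJ)/def2-SVP. This step's barrier is 35.3 kcal/mol at M06-2X/def2-TZVP and 33.7 kcal/mol at ωB97M-V/def2-TZVP: it moves by -1.6 kcal/mol. Its class, 122 steps computed alike, has a median of -2.0 kcal/mol for that change, with eight of ten from -3.0 kcal/mol to -1.3 kcal/mol: this step lies inside that span. A next step of this class computed alike: its barrier at M06-2X/def2-TZVP plus the class's median, give or take 1.0 kcal/mol, is what to expect at ωB97M-V/def2-TZVP: it held in eight of ten or more of these steps. For this step the sum is 33.3 kcal/mol and the barrier at ωB97M-V/def2-TZVP 33.7 kcal/mol: 0.4 kcal/mol apart, within the allowance; with nothing added the two barriers lie 1.6 kcal/mol apart; this step is one of the 122 steps counted.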